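The drawing is all there is to go on: `CS(=O)(=O)[N:5]=[N+:2]=[N-:1].C1CC[C:3](=[CH2:6])C1>>CS(=O)(=O)[N:5]1[N:2]=[N:1][C:3]2(CCCC2)[CH2:6]1`. The forecaster thought that the azide would act as the three-atom unit and that the exocyclic double bond would be the two-atom partner. The step drawn here, read from left to right, is a 1,3-dipolar cycloaddition of an azide to an alkene. Partner A is `CS(=O)(=O)[N:5]=[N+:2]=[N-:1]`, which bears N1, N2 and N5, and partner B is `[CH2:6]=[C:3]1CCCC1`, which bears C3 and C6. Read off the drawing, the sulfonyl group sits on N5, C3 is the ring carbon of the alkene and C6 is its methylene end. N5-C6 and N1-C3 form, and C3 ends up as a spiro carbon shared by both rings.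

The forecaster reasoned that the sulfonyl group would draw electron density out of the azide. The forecaster reasoned that the two alkyl arms on C3 would make the alkene the giving side, with C6 as its electron-rich end. The forecaster expected N1-C3 to stay noticeably longer than N5-C6 at the transition state, since C3 would have to push its two ring arms out of the way while it built up positive character. For the height of the climb, the forecaster reasoned that the accepting orbital of the azide would be lowered and that the donating orbital of the alkene would be raised. The forecaster judged that this would make a good electronic match. The loss of free motion and the cost of building a quaternary centre should count against that match, and the start from a complex should add a little to the hill. The forecaster expected the forming bonds to be still some way from their final lengths and the azide to be only partly bent. The forecaster concluded that the transition state would be central, roughly midway along the path.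

Now to the calculation. The path runs in one stage, and the saddle point carries a single imaginary frequency of 401i cm-1. The optimised transition state has N5-C6 measuring 2.17 Å at the transition state. The forecast of 2.15 Å for N5-C6 is 0.02 Å shorter than the calculated value and counts as a hit. For the other new bond the structure has N1-C3 measuring 2.19 Å. The forecast of 2.35 Å for N1-C3 is 0.16 Å longer than the calculated value.

Next comes the height of the climb. The setting, unless another is named: enthalpy, ωB97M-V/def2-TZVP//B3LYP-D3(BJ)/def2-SVP, the gas phase, with a barrier measured from the complex of the two partners. The barrier in enthalpy above the complex of the two partners in the gas phase, always with the saddle point and the minima on both sides as optimised at B3LYP-D3(BJ)/def2-SVP, comes to 23.2 kcal/mol at B3LYP-D3(BJ)/def2-SVP, 20.6 kcal/mol at B3LYP/6-31G(d), 22.0 kcal/mol at PBE0-D3(BJ)/def2-TZVP, 24.6 kcal/mol at ωB97X-D/6-311+G(d,p) and 25.4 kcal/mol at ωB97M-V/def2-TZVP. The blind forecast of 16.0 kcal/mol for the barrier in enthalpy above the complex of the two partners at ωB97M-V/def2-TZVP//B3LYP-D3(BJ)/def2-SVP in the gas phase lies 9.4 kcal/mol under the calculated value. Over the whole step the calculation arrives at a reaction energy that comes to -24.8 kcal/mol between the minima at the two ends of the path, in enthalpy at ωB97M-V/def2-TZVP//B3LYP-D3(BJ)/def2-SVP in the gas phase.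

What passes between the two molecules on the way up? By bond order is meant the Wiberg bond order in the IAO basis, by charge the IAO charge, at B3LYP-D3(BJ)/def2-SVP. The computed frontier orbitals include the HOMO of partner B at -6.6 eV at B3LYP-D3(BJ)/def2-SVP and the LUMO of partner A at -2.1 eV at B3LYP-D3(BJ)/def2-SVP. The gap from the HOMO of partner B to the LUMO of partner A at B3LYP-D3(BJ)/def2-SVP, 4.5 eV, is smaller than the gap from the HOMO of partner A to the LUMO of partner B at B3LYP-D3(BJ)/def2-SVP, 8.5 eV. As for charge, partner B has given up 0.14 e of charge at the transition state.

The two new bonds appear in the bond orders as N5-C6 with a bond order of 0.32 at the transition state and N1-C3 with a bond order of 0.33. Within the old framework of the two molecules the calculation has N5-N2 with a bond order of 1.34, C6-C3 with a bond order of 1.54 and N2-N1 with a bond order of 2.15. The finished ring has N5-C6 measuring 1.47 Å at the product end of the path and N1-C3 measuring 1.50 Å.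

How far have the two new bonds come? N5-C6 has made 33% of its change in bond order at the transition state, and N1-C3 has made 35% of its change in bond order. On average the two forming bonds stand at 34% of their change in bond order. The blind forecast that the transition state would be central does not hold: the saddle point is early.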